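On seeing the structures, the forecaster pictured a shift of one carbon from a carbon neighbour to an oxygen two atoms further on. The reaction is `[H]/N=[CH:7]\[C:5](=C)[N:8]=[O:4]>>[H]/N=[CH:7]\[O:4][N:8]=[C:5]=C`. In the reactant `[H]/N=[CH:7]\[C:5](=C)[N:8]=[O:4]`, C7 carries the imine group and is bonded to C5. C5 also bears a methylene group and the nitroso nitrogen N8, and N8 is bonded to O4. In the product `[H]/N=[CH:7]\[O:4][N:8]=[C:5]=C`, C7 is bonded to O4. Between the two drawings C7-O4 forms and C5-C7 breaks. The four reacting atoms C7, C5, N8 and O4 make up a ring of four atoms at the saddle point.

The forecaster reasoned that a ring of four would be costly. It reasoned that the migrating carbon would have to bridge two atoms that lie close to each other, so that the overlap at C7 should be poor. Two features were expected to soften the cost. The forecaster thought that the imine group on C7 could take up some electron density, and that C7 would then act as a soft electrophile toward O4. The forecaster argued that the methylene group on C5 would let the abandoned carbon become a cumulated carbon. The forecaster judged that the product would give up the conjugation of the reactant. It expected the transition state to look like the product for that reason. The forecaster concluded that C5-C7 should be stretched beyond a normal single bond, and that C7-O4 should be fairly short.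

The geometry comes next. The calculation places 1.88 Å for C7-O4 and 2.00 Å for C5-C7 at the transition state. For what stands behind these distances, by bond order is meant the Wiberg bond order in the IAO basis, by charge the IAO charge, at B3LYP-D3(BJ)/def2-SVP on the data set's geometries. The calculation gives a C7-O4 bond order of 0.45 at the transition state and a C5-C7 bond order of 0.42. The other two ring bonds show a C5-N8 bond order of 1.52 and an N8-O4 bond order of 1.37. On the share of each change: C7-O4 has made 42% of its change in bond order, and C5-C7 has made 58% of its change in bond order. On the average of the two: the two forming and breaking bonds have made 50% of their change in bond order on average. The charges show C7 with a charge of 0.12 e, C5 with a charge of -0.02 e and O4 with a charge of -0.27 e.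

The remaining question is how high the saddle point stands. On the convention: what follows is electronic energy at B3LYP-D3/TZVP in the gas phase wherever nothing else is named, with each barrier counted from the reactant as the data set optimised it on its own. The RGD1 data set reports no path followed from this saddle point at a DFT level; it assigned the saddle point to this reaction with a trained classifier; the energies, at B3LYP-D3/TZVP, are the set's own, and the bond orders and charges are ours, at B3LYP-D3(BJ)/def2-SVP on the set's geometries. The calculation gives a barrier in electronic energy at B3LYP-D3/TZVP in the gas phase (above the reactant as the data set optimised it on its own) that comes to 61.2 kcal/mol. Between the two sides it gives a reaction energy in electronic energy at B3LYP-D3/TZVP in the gas phase (between the molecules of the two sides, each as the data set optimised it on its own) that comes to -4.8 kcal/mol. For the back reaction it gives a 66.0 kcal/mol reverse barrier in electronic energy at B3LYP-D3/TZVP in the gas phase (above the product as the data set optimised it on its own).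

The verdicts can now be set beside these numbers, item by item. On the forming bond: the blind forecast of 1.80 Å for C7-O4 at the transition state was 0.08 Å too short, which counts as a hit. On the breaking bond: the forecast of 2.05 Å for C5-C7 was 0.05 Å too long, which counts as a hit. On the character of the saddle point: the blind forecast that the transition state would be late does not hold: the saddle point is central. On the barrier: the blind forecast of 40.0 kcal/mol for the barrier in electronic energy at B3LYP-D3/TZVP in the gas phase (above the reactant as the data set optimised it on its own) was 21.2 kcal/mol too low.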